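Which bonds have to be made and which broken in `CC(C)/[CH:2]=[S+:8]/[O-:7].C[C:6](C)=[CH:3]C(F)(F)F>>CC(C)[C@H:2]1[S:8][O:7][C:6](C)(C)[C@@H:3]1C(F)(F)F`? Two have to be made, C2-C3 and O7-C6, and none breaks outright, while C2-S8 drops to a single bond and C3-C6 drops to a single bond. As drawn, from left to right, this step is a 1,3-dipolar cycloaddition of a sulfine (a thiocarbonyl oxide) to an alkene.

What are you looking at on the left? One molecule is the sulfine `CC(C)/[CH:2]=[S+:8]/[O-:7]`. Its C2 carries one hydrogen and an isopropyl group and is double-bonded to S8. S8 is drawn with a positive formal charge and carries O7, which is drawn with a negative formal charge. The other molecule is the alkene `C[C:6](C)=[CH:3]C(F)(F)F`, and its double bond joins C6 to C3. What sits on those two atoms? C6 bears two methyl groups, and C3 bears one hydrogen and the trifluoromethyl group.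

Which end of the sulfine goes to which end of the alkene? C2 joins C3, the carbon with the trifluoromethyl group, and O7 joins C6, the carbon with the two methyl groups. S8 takes no new partner.

What do you have on the right? The product `CC(C)[C@H:2]1[S:8][O:7][C:6](C)(C)[C@@H:3]1C(F)(F)F` holds a new five-membered ring of C2, C3, C6, O7 and S8. Neither S8 nor O7 carries a formal charge any more. C2 and C3 each keep their hydrogen and are now stereocentres, drawn with a defined configuration.

Gas phase, electronic energies, barriers from the separated molecules; the geometries come from B3LYP-D3(BJ)/def2-SVP.

This step's barrier is 15.1 kcal/mol at B3LYP/def2-SVP and 3.7 kcal/mol at B3LYP-D3(BJ)/def2-SVP: it moves by -11.4 kcal/mol.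

Of its class 423 steps are computed alike: for them that move has a median of -10.3 kcal/mol, and eight of ten lie between -12.4 kcal/mol and -8.1 kcal/mol: this step lies inside that span.

Add the class's median to a barrier at B3LYP/def2-SVP: in eight of ten or more of these steps the sum lay within 2.2 kcal/mol of the barrier at B3LYP-D3(BJ)/def2-SVP; on a next step of the class allow for as much.

For this step the sum is 4.8 kcal/mol and the barrier at B3LYP-D3(BJ)/def2-SVP 3.7 kcal/mol: 1.1 kcal/mol apart, within the allowance. The def2-SVP basis is too small for the bonds of oxidised sulfur. With the geometries unchanged, a better level, ωB97M-V/def2-TZVP, gives this step a barrier of 16.1 kcal/mol.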